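Trace the reaction `C/[N+:1]([CH2-:8])=[CH:2]\c1ccccc1.C[C:9]#[C:6]Br>>C[N:1]1[CH2:8][C:9](C)=[C:6](Br)[C@H:2]1c1ccccc1` along its path, naming the bonds that change, the place of the transition state and the height of the barrier.

Two bonds have to be made, C2-C6 and C8-C9, and the drawing shows no bond that breaks. C2-N1 drops to a single bond. C6-C9 is drawn as a triple bond in `CC#CBr` and as a double bond in `CC1=C(Br)[C@@H](c2ccccc2)N(C)C1`.

In `[CH2-:8]/[N+:1](C)=[CH:2]/c1ccccc1`, N1 carries a methyl group and the positive formal charge, C8 is the methylene end with the negative formal charge, and C2 is joined to N1 by a double bond and bears the phenyl ring. In `C[C:9]#[C:6]Br`, C9 bears a methyl group and C6 bears the bromine atom. C2 is the atom that joins C6, and C8 is the atom that joins C9. The chain C8, N1, C2 takes up both alkyne carbons at its two ends, so a ring closes. That ring has five atoms: N1, C8, C9, C6 and C2. The bromine atom stays on C6, the phenyl ring on C2, and a methyl group each on C9 and N1.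

As drawn, from left to right, this step is a 1,3-dipolar cycloaddition of an azomethine ylide to an alkyne.

The path has a single stage.

Now to the numbers. What follows is electronic energy at B3LYP-D3(BJ)/def2-SVP in the gas phase, with each barrier counted from the complex of the two partners, wherever nothing else is named. Bond orders are Wiberg bond orders in the IAO basis.

The atoms to watch along the path are the two pairs that have to join, C2 with C6 and C8 with C9: 1% of the way along the stretch of the path in which the bonds change, the electronic energy at B3LYP-D3(BJ)/def2-SVP in the gas phase lies 2.8 kcal/mol above the complex of the two partners; C2-C6 measures 2.89 Å (bond order 0.05), C8-C9 measures 2.83 Å (0.06).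

Where does the transition state lie? 23% of the stretch of the path in which the bonds change lies before the transition state.

How high does that saddle point stand? The calculation finds a barrier that comes to 4.4 kcal/mol in electronic energy above the complex of the two partners at B3LYP-D3(BJ)/def2-SVP in the gas phase. Beside it stands a barrier that comes to 4.6 kcal/mol in electronic energy above the complex of the two partners at ωB97M-V/def2-TZVP//B3LYP-D3(BJ)/def2-SVP in the gas phase.

How far have the two forming bonds come at that point? At the transition state the two forming bonds stand, on average, at 15% of their change in bond order; under 40% counts as early and over 60% as late, so it is early; the per cent of the stretch measures something else, the place on the way.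

Then C2-C6 and C8-C9 are the bonds to read once more: 76% of the way along the stretch of the path in which the bonds change, the electronic energy at B3LYP-D3(BJ)/def2-SVP in the gas phase lies 37.4 kcal/mol below the complex of the two partners; C2-C6 measures 1.88 Å (bond order 0.77), C8-C9 measures 1.79 Å (0.83).

The point at 76% of that stretch is not the path's end: its energy stands 44.4 kcal/mol above the minimum at the product end of the path.

In the calculation the step has a reaction energy that comes to -81.8 kcal/mol in electronic energy between the minima at the two ends of the path at B3LYP-D3(BJ)/def2-SVP in the gas phase.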